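`O=[C:4]1[CH2:2][C@:3](c2ccccc2)(c2ccccc2Cl)[O:7]1>>O=[C:4]=[O:7].Clc1ccccc1[C:3](c1ccccc1)=[CH2:2]`

`O=[C:4]1[CH2:2][C@:3](c2ccccc2)(c2ccccc2F)[O:7]1>>O=[C:4]=[O:7].Fc1ccccc1[C:3](c1ccccc1)=[CH2:2]`

The pair shown is made of two reactions of a single class: from left to right as drawn, a loss of carbon dioxide from a beta-lactone ([2+2] cycloreversion to an alkene) each time.

One atom separates the two structures: the 2-chlorophenyl member carries chlorine where the 2-fluorophenyl member carries fluorine. On the left-hand side of each reaction stands a single molecule, a beta-lactone with a four-membered ring of C2, C3, C4 and O7. In that ring, C4 is the carbonyl carbon, C2 is a methylene carbon, and O7 is the ring oxygen linking C4 to C3. C3 bears two aryl groups, a phenyl group and the halogen-carrying ring. On the right-hand side stand two molecules: carbon dioxide, which holds C4 and O7, and an alkene, which holds C2 and C3. Two bonds of the lactone ring break, C2-C4 and C3-O7, and the ring is gone. C2-C3 rises to a double bond, and O7-C4 rises to a double bond. The changed halogen stands on an aryl ring carbon directly next to the ring carbon attached to C3. This places it three bonds from C3, an atom whose bonds change, and the connection is the same on both sides of each reaction. In the products, that aryl ring remains attached to C3, now an alkene carbon, and carbon dioxide carries no part of it.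

Both reaction energies are defined alike: the difference between the separate, relaxed molecules of the two sides, with the left-hand side subtracted; neither the level nor the medium changes: each number is a reaction energy at B3LYP-D3(BJ)/def2-SVP in the gas phase; which member has the lower, that is the more negative, reaction energy is said only for differences above 1.0 kcal/mol; the same structures, optimised at B3LYP-D3(BJ)/def2-SVP, are used for both kinds of energy, and the harmonic frequencies come from that level; each free energy is that of ideal gases at 1 atm and 298.15 K; one molecule ends as two in both reactions: translation and rotation are gained at the cost of vibration, a gain of entropy that the free energy counts and the electronic energy does not.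

The 2-chlorophenyl member has a reaction energy of -10.7 kcal/mol in electronic energy, the 2-fluorophenyl member one of -9.8 kcal/mol, 0.9 kcal/mol from each other: no lower member is named.

Taken in free energy, the reaction energy is -24.4 kcal/mol in the 2-chlorophenyl member's case and -23.2 kcal/mol in the 2-fluorophenyl member's: a difference of 1.2 kcal/mol, and the 2-chlorophenyl member lies lower.

The difference, the 2-fluorophenyl member's reaction energy less the 2-chlorophenyl member's, is what a formal exchange would cost or give: the 2-fluorophenyl member's reaction forwards together with the 2-chlorophenyl member's backwards.

The 2-chlorophenyl member's reaction energy shifts by -13.7 kcal/mol between electronic energy and free energy; the 2-fluorophenyl member's shifts by -13.4 kcal/mol; with its sign, the difference is +0.9 kcal/mol before and +1.2 kcal/mol after the change, 0.3 kcal/mol apart.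

From 106 reactions of this class 196 pairs were formed and counted: the median sizes are 13.7 kcal/mol for the shift of a reaction energy and 0.4 kcal/mol for the change of a difference; in eight pairs out of ten the change stays at 0.7 kcal/mol or less; ranking is possible in electronic energy for 140 pairs: in free energy the ranking comes out the same in 133, opposite in none, too close to call in 7; this pair was itself counted.

For one more pair from the class, the difference in electronic energy is kept as the estimate in free energy, with 0.7 kcal/mol either way covering eight cases out of ten; the ranking is kept in 133 of 140 ranked pairs; the 0.4 kcal/mol of a difference compares with 13.7 kcal/mol for a reaction energy on its own: at least double; the accuracy of the harmonic treatment is not what these counts test.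

Carried over unchanged, this pair's difference would be off by 0.3 kcal/mol, within the 0.7 kcal/mol allowed; in electronic energy no lower member can be named, while in free energy the 2-chlorophenyl member lies lower.

How often such an estimate holds was counted on some computed cases of the class; for further cases it may hold less often.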